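Notes to self, starting from what sits where in `c1ccc([C:3]([CH:5]=[CH2:8])=[N+:1]=[N-:9])cc1>>c1ccc([C:3]2=[CH:5][CH2:8][N:9]=[N:1]2)cc1`. C3 has three groups on it: the phenyl ring, the diazo unit through N1 and the vinyl group through C5. It bears no hydrogen. C5, next door, carries one hydrogen. C8 is the methylene end of the vinyl group, with two hydrogens and C5 as its one carbon neighbour. N9 is the outer nitrogen of the diazo unit, bonded to N1 alone. The step drawn here, read from left to right, is a 1,5-electrocyclisation of a vinyldiazo compound to a 3H-pyrazole.

Now the account of the step. The reactant has an open chain of five labelled atoms, in this sequence: C8, C5, C3, N1, N9. The two ends of that chain, C8 and N9, are the atoms that meet. As drawn, N1 has a formal plus charge and N9 a formal minus charge, while C3, C5 and C8 are uncharged. C8-N9 forms, and it is the one new bond of the step. Nothing breaks: every atom of the reactant is still there in the product, and the two structures are isomers. C8 and N9 are joined, so a ring closes.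

The product has a five-membered ring. Going round it from C3, the atoms are N1, N9, C8, C5, and back to C3. C5-C3 rises to a double bond. C8-C5 drops to a single bond, and so does C3-N1. The carbon-carbon double bond of the drawing has therefore moved along the chain by one position. N1-N9 is drawn as a double bond in both structures. The formal charges are gone on the right-hand side, where every atom is drawn neutral.

Then the groups in the product. The phenyl ring stays on C3, drawn the same on both sides, and its carbons carry no labels. C5 keeps its one hydrogen and is now a ring carbon of the double bond. C8 keeps its two hydrogens and is now a methylene group in the ring, between C5 and N9. N1 lies between C3 and N9, and N9 between N1 and C8. That leaves the phenyl ring as the one group on the five reacting atoms besides hydrogens.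

A bond's progress is the share made of its change in Wiberg bond order from end to end of the path; the energies, electronic, in the gas phase, at B3LYP-D3(BJ)/def2-SVP, count from the minimum at the reactant end of the path. 23.7 kcal/mol up to the saddle point, -8.7 kcal/mol from end to end of the path. The saddle point has C8-N9 at 2.20 Å (bond order 0.44). The forming bond has come 39% of its way at the saddle point; the 58 steps of its class computed alike show a median of 41%, eight of ten between 38% and 43%: this step lies at the lower edge of that span, within a point of its end. Halved at the median of their reaction energies, -2.4 kcal/mol, these steps show a median of 40% at the saddle points of the half with the lower reaction energies and of 42% in the other half: in this class the bonds have come less far at the saddle points of the steps with the lower reaction energies; this step is of the half with the lower reaction energies. Beside two other classes computed alike, from the most downhill on, each with its median reaction energy and the median of how far the bonds have come at its saddle points: 405 steps of the kind a 1,3-dipolar cycloaddition of a sulfine (a thiocarbonyl oxide) to an alkyne: -57.5 kcal/mol, 30%; 174 steps of the kind a 6 pi electrocyclic ring closure: -22.7 kcal/mol, 40%; this step's own class, 58 steps: -2.4 kcal/mol, 41%. Within 3 points of the median of this step's class: there lie eight of ten or more of its steps, and so much a next step of the class has to allow for; less far the lower that next step's reaction energy. At the more reliable ωB97M-V/def2-TZVP the median reaction energy for this step's class would be about -9 kcal/mol in place of -2.4 kcal/mol. At ωB97M-V/def2-TZVP the median reaction energy for the 1,3-dipolar cycloaddition of a sulfine to an alkyne would be about -50 kcal/mol in place of -57.5 kcal/mol.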